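Notes to self, azide and alkene step. Groups off the drawing: `Fc1cccc([N:8]=[N+:6]=[N-:5])c1.CO/[CH:7]=[CH:2]/C#N>>CO[C@@H:7]1[N:8](c2cccc(F)c2)[N:6]=[N:5][C@H:2]1C#N`. On the azide side, N8 carries the fluorophenyl ring and is joined to N6, and N6 is joined to the terminal N5. N6 bears the formal plus charge and N5 the formal minus charge. On the alkene side, C7 carries the methoxy group and one hydrogen, C2 carries the cyano group and one hydrogen, and the two groups are drawn trans across the double bond C7-C2.

As drawn, from left to right, this step is a 1,3-dipolar cycloaddition of an azide to an alkene.

Two bonds form: N8-C7 and N5-C2. The aryl-bearing nitrogen N8 ends up on the methoxy carbon C7, and the terminal N5 ends up on the cyano carbon C2. C7-C2 drops to a single bond, and N8-N6 drops to a single bond. The drawn product holds a five-membered ring. Going round it: N8, N6, N5, C2, C7, back to N8. N8 has three neighbours there: C7, N6 and the aryl carbon. The formal charges on N6 and N5 are gone from the drawing. C7 and C2 are both drawn as stereocentres, each still with its own group and its hydrogen.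

Conventions for all that comes next. Here the level is B3LYP-D3(BJ)/def2-SVP in the gas phase, energies are told in electronic energy and a barrier is measured from the complex of the two partners, save where something else is named. The charges are IAO charges and the bond orders are of Wiberg's kind, in the IAO basis.

Now the pairs to watch along the path: N8 with C7, and N5 with C2. 24% of the way along the stretch of the path in which the bonds change, the electronic energy at B3LYP-D3(BJ)/def2-SVP in the gas phase lies 19.3 kcal/mol above the complex of the two partners; N8-C7 measures 2.28 Å (bond order 0.15), N5-C2 measures 2.40 Å (0.14).

Where does the transition state lie on this stretch? The transition state lies at 46% of the stretch of the path in which the bonds change. What do N8-C7 and N5-C2 look like at that spot? 46% of the way along the stretch of the path in which the bonds change, the electronic energy at B3LYP-D3(BJ)/def2-SVP in the gas phase lies 23.3 kcal/mol above the complex of the two partners; N8-C7 measures 2.09 Å (bond order 0.34), N5-C2 measures 2.12 Å (0.39). How far have the bond changes come at the transition state? Judged by how far the bond changes have come at the transition state, 38% on average (under 40% early, over 60% late), the transition state is early; the per cent of the stretch says where it lies on the way, which is another measure. How high is that saddle point? In the calculation, the climb comes out as a 23.3 kcal/mol barrier in electronic energy above the complex of the two partners at B3LYP-D3(BJ)/def2-SVP in the gas phase. Beside it stands a 27.5 kcal/mol barrier in electronic energy above the complex of the two partners at ωB97M-V/def2-TZVP//B3LYP-D3(BJ)/def2-SVP in the gas phase. The path runs in one stage.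

Back to N8 and C7, and to N5 and C2, on the product side of the saddle point. 74% of the way along the stretch of the path in which the bonds change, the electronic energy at B3LYP-D3(BJ)/def2-SVP in the gas phase lies 14.2 kcal/mol above the complex of the two partners; N8-C7 measures 1.82 Å (bond order 0.65), N5-C2 measures 1.80 Å (0.74). The path goes on beyond the point at 74% of that stretch: the energy there is still 24.9 kcal/mol above the minimum at the product end of the path. Across the whole path, the calculation gives a -10.7 kcal/mol reaction energy in electronic energy between the minima at the two ends of the path at B3LYP-D3(BJ)/def2-SVP in the gas phase.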